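Notes to self on the pair `CC(C)(N)[N+:1](C)([O-:8])[CH2:7]C>>CC(C)(N)[N:1](C)[O:8][CH2:7]C` and `CC[N+:1](C)([O-:8])[CH2:7]C>>CC[N:1](C)[O:8][CH2:7]C`. Reading the drawings: N1 carries a formal positive charge and four substituents, namely O8 with its formal negative charge, a methyl group, the migrating ethyl group attached through C7, and one further group. That further group is the only thing that changes: 2-aminopropan-2-yl in `C[CH2:7][N+:1](C)([O-:8])C(C)(C)N`, ethyl in `CC[N+:1](C)([O-:8])[CH2:7]C`. It sits directly on N1, an atom that gives up a bond, and one atom away from both O8 and C7. Between reactant and product, C7-N1 breaks and C7-O8 forms. The three reacting atoms make a three-membered ring at the saddle point. The product is a single neutral molecule, `CCON(C)C(C)(C)N` or `CCON(C)CC`.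

What would one expect from the structures alone? The forecaster reasoned that two effects oppose each other in the 2-aminopropan-2-yl member. It reasoned that packing a tertiary carbon onto a four-substituted nitrogen should be relieved as the ethyl carbon leaves, which would help that member. The forecaster argued that the amino group could reach the oxide oxygen with one of its hydrogens and so would stabilise the reactant. It reasoned that this contact would weaken at the saddle point, because the oxygen would be spending its charge on the new bond to carbon. The forecaster judged the second effect to be the stronger one, so the ethyl member should come out with the lower barrier.

Now the energies need a convention: barriers are counted from the reactant as the data set optimised it on its own; unless something else is named they are given in electronic energy, in the gas phase, at B3LYP-D3/TZVP. The energies are the RGD1 data set's own, at B3LYP-D3/TZVP; the set assigned each saddle point to its reaction with a trained classifier and reports no path followed from any of them at a DFT level; bond orders and charges are ours, at B3LYP-D3(BJ)/def2-SVP on the data set's geometries. For the effect of the swap on N1, the calculation finds that the barrier in electronic energy at B3LYP-D3/TZVP in the gas phase (above the reactant as the data set optimised it on its own) of the ethyl member and that of the 2-aminopropan-2-yl member lie 0.0 kcal/mol apart, which counts as about the same. On the two barriers: the blind forecast that the ethyl member would have the lower barrier does not hold: the barrier in electronic energy at B3LYP-D3/TZVP in the gas phase (above the reactant as the data set optimised it on its own) for the 2-aminopropan-2-yl member, 58.1 kcal/mol, and that for the ethyl member, 58.1 kcal/mol, are about the same.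

Next, the two saddle points side by side. A word on the measure used: bond orders are Wiberg bond orders in the IAO basis, at B3LYP-D3(BJ)/def2-SVP on the data set's geometries. The varied group sits on N1. The bonds to ask about are C7-N1 and then C7-O8. For both of them, and for how evenly they change, the calculation finds that the two members are about the same in the C7-O8 distance, the C7-N1 distance, the mean share of their change in bond order that the two forming and breaking bonds have made and the synchronicity, all at the transition state. On where the saddle point lies, the transition state is central in both members. Remaining question for my notes: what does each step give back in energy? The calculation gives a reaction energy for the 2-aminopropan-2-yl member of -13.0 kcal/mol in electronic energy at B3LYP-D3/TZVP in the gas phase (between the molecules of the two sides, each as the data set optimised it on its own). It gives a reaction energy for the ethyl member of -12.6 kcal/mol in electronic energy at B3LYP-D3/TZVP in the gas phase (between the molecules of the two sides, each as the data set optimised it on its own). Setting the two side by side, the calculation finds that the reaction energy in electronic energy at B3LYP-D3/TZVP in the gas phase (between the molecules of the two sides, each as the data set optimised it on its own) for the 2-aminopropan-2-yl member, -13.0 kcal/mol, and that for the ethyl member, -12.6 kcal/mol, are about the same.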